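How far along its path does the saddle point of this step lie, and where does that place the step among its like? The groups at the reacting atoms can be read off the reaction as drawn, `C[C@@H:7]1[CH2:3][C:4](=O)[N:2]1C>>C[CH:7]=[CH2:3].C[N:2]=[C:4]=O`: C7 carries a methyl group and one hydrogen and is a stereocentre, C3 is a methylene carbon with two hydrogens, C4 is a carbonyl carbon with its oxygen outside the ring, and N2 carries a methyl group. The step drawn here, read from left to right, is a [2+2] cycloreversion of a beta-lactam to an alkene and an isocyanate.

The reactant, `C[C@@H:7]1[CH2:3][C:4](=O)[N:2]1C`, is one molecule with one ring of four atoms. Going round that ring, C7 is bonded to C3, C3 to C4, C4 to N2, and N2 back to C7. C3 therefore stands next to the carbonyl group, and C7 stands next to the nitrogen. N2 and C4 are the two ends of the amide group in the ring, with the carbonyl oxygen on C4.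

Two ring bonds break in this step. C3-C4 breaks, and this is a carbon-carbon bond between the methylene carbon and the carbonyl carbon. C7-N2 breaks as well, and this is a carbon-nitrogen bond between the methyl-bearing ring carbon and the nitrogen. These two bonds share no atom, so the ring opens into two separate pieces.

The other two ring bonds stay in place. C3-C7 rises to a double bond, and N2-C4 rises to a double bond. No hydrogen moves, and no bond forms between atoms that were apart in the reactant.

C7 and C3 leave as propene, `[CH2:3]=[CH:7]C`. C7 keeps its methyl group and its hydrogen, and C3 keeps its two hydrogens as the methylene end of the alkene. N2 and C4 leave as methyl isocyanate, `C[N:2]=[C:4]=O`. N2 keeps its methyl group, and C4 keeps its oxygen, now with a double bond on each side of C4. Three carbons of the reactant end up in the alkene and two in the isocyanate.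

Energies are electronic, at B3LYP-D3(BJ)/def2-SVP in the gas phase, counted from the minimum at the reactant end of the path; how far a bond has come means the share made of its change in Wiberg bond order between the path's two ends. The barrier comes to 55.0 kcal/mol, the reaction energy to +14.8 kcal/mol. The saddle point in numbers: C3-C4 1.89 Å (bond order 0.47) and C7-N2 2.30 Å (bond order 0.17). 66%: so far, on the mean, the two breaking bonds have come at the saddle point; over 34 steps of the class, computed alike, the median is 66%, and the middle eight tenths run from 55% to 66%: this step lies at the upper edge of that span. Halved at the median of their reaction energies, +13.8 kcal/mol, these steps show a median of 62% at the saddle points of the less uphill half and of 66% in the other half: in this class the two halves do not part clearly; this step is of the more uphill half. Three classes, computed alike and ordered by their median reaction energies, each with that median and, behind it, the median of how far the bonds have come at its saddle points: a 1,3-dipolar cycloaddition of an azomethine ylide to an alkene, 258 steps: -43.0 kcal/mol, 27%; a transfer of two hydrogens from formic acid to an imine, drawn as one step, 37 steps: -17.3 kcal/mol, 50%; this step's class, 34 steps: +13.8 kcal/mol, 66%. Of every 100 steps of this step's class 0 have the bond in C3-C4's place further along at the saddle point, 94 the one in C7-N2's place, and in 6 the two are level or no call can be made; in this step C7-N2 is the further along.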